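At the reactant end of the path there are two molecules on my sketch, and no bond joins them. The reaction as drawn is `CC[C:9]#[N+:2][O-:4].CCO[C:5](C)=[CH2:6]>>CCO[C@:5]1(C)[C:9](CC)=[N:2][O:4][CH2:6]1`. As drawn, from left to right, this step is a 1,3-dipolar cycloaddition of a nitrile oxide to an alkene.

I read the drawing the way I read any scheme before I weigh anything out, atom by atom. The nitrile oxide has an ethyl group on C9, then a triple bond from C9 to N2, then O4 on N2. N2 carries the positive charge and O4 the negative one. The other partner has its double bond between C5 and C6. C5 carries a methyl group and an ethoxy group, and C6 is a methylene end.

Across the arrow, two new bonds form: C9-C5 ties the nitrile oxide to the alkene at the carbon with the two groups, and O4-C6 ties the oxygen to the methylene end. C5-C6 drops to a single bond. C9-N2 is drawn triple on the left and double on the right, and the formal charges on N2 and O4 are gone. The product is a ring of five atoms, C5, C9, N2, O4 and C6, with the ethyl group still on C9 and the methyl and ethoxy groups still on C5.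

Those are the bonds to watch. What I want from the calculation is the height of the climb and the place of its top on the path. For all that comes next, here the level is B3LYP-D3(BJ)/def2-SVP in the gas phase, energies are told in electronic energy and a barrier is measured from the complex of the two partners, save where something else is named. The bond orders are of Wiberg's kind, in the IAO basis and the charges are IAO charges.

How far apart are C9 and C5, and O4 and C6, near the start of the stretch in which the bonds change? In the calculation, the point at 2% of the stretch of the path in which the bonds change has an electronic energy at B3LYP-D3(BJ)/def2-SVP in the gas phase of 12.4 kcal/mol above the complex of the two partners, with 2.52 Å for C9-C5 (bond order 0.06), 2.56 Å for O4-C6 (0.05).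

Where does the transition state lie? On the computed path, 37% of the stretch of the path in which the bonds change lies before the transition state. The two forming bonds have made 32% of their change in bond order at the transition state, on average: by that measure (under 40% early, over 60% late) it is early; where it lies on the way, in per cent of the stretch, is another measure. Along the path the bonds change in one stage.

How high is that transition state? The calculation gives a barrier of 21.5 kcal/mol above the complex of the two partners, in electronic energy at B3LYP-D3(BJ)/def2-SVP in the gas phase. Right beside it stands a barrier of 24.7 kcal/mol above the complex of the two partners, in electronic energy at ωB97M-V/def2-TZVP//B3LYP-D3(BJ)/def2-SVP in the gas phase.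

What do C9-C5 and O4-C6 look like once the top is passed? Along the computed path, the point at 52% of the stretch of the path in which the bonds change has an electronic energy at B3LYP-D3(BJ)/def2-SVP in the gas phase of 18.3 kcal/mol above the complex of the two partners, with 1.97 Å for C9-C5 (bond order 0.55), 2.12 Å for O4-C6 (0.46).

The path goes on beyond the point at 52% of that stretch: the energy there is still 48.0 kcal/mol above the minimum at the product end of the path. The whole step comes out with a reaction energy of -29.7 kcal/mol between the minima at the two ends of the path, in electronic energy at B3LYP-D3(BJ)/def2-SVP in the gas phase. This step's reaction energy is better taken from ωB97M-V/def2-TZVP, which on the same geometries gives -38.5 kcal/mol.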